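The forecaster could see the structures and the list of changing bonds; it could see no number of the calculation. The step as drawn is `c1(c(C)c(c(F)cc1)F)C(N[c:1]1ncc[c:6](Cl)[cH:3]1)=O.[CH3:2]>>c1cc(c(c(c1F)F)C)C(N[C:1]1=NC=C[C:6]([C@@H:3]1[CH3:2])Cl)=O`. The change drawn is an addition of a small carbon radical to a ring carbon of a six-membered aromatic ring.

Where does the methyl radical bond? Its carbon, C2, joins C3, the ring carbon that carries hydrogen. C3 stands between C1, which bears the amide nitrogen, and C6, which bears chlorine. The new bond is C3-C2. In the product C3 carries both the hydrogen and the methyl group, C1 is double-bonded to the ring nitrogen, and C6 is drawn as the radical centre holding chlorine. C3-C6 and C1-C3 drop to single bonds.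

How high should the barrier be? The forecaster reasoned that the methyl radical would act as a small, nearly neutral attacker. It expected the cost to lie mainly in beginning to disturb the aromatic ring. Chlorine on C6 should help slightly by carrying part of the spin. The amide nitrogen on C1 should offer similar help. The forecaster judged that the ring nitrogen would matter little for such a radical. It also thought that the two flanking substituents might add a small penalty. The forecaster concluded that the barrier should lie a little below that of methyl addition to an unsubstituted aromatic ring.

How long should the new bond be at the saddle point? The forecaster pictured C3 only starting to pyramidalize. It expected the forming bond to remain long there.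

Now the calculation. Both geometries and energies were produced by OrbMol v2, a neural network potential. The measure is gas-phase electronic energy, from the isolated molecules.

How high is the barrier, then? The calculation gives the step a barrier of 5.8 kcal/mol. The blind forecast of 8.0 kcal/mol for the barrier proved 2.2 kcal/mol too high. The path started from one starting conformer.

What is the energy balance of the whole step? The two sides are separated by a reaction energy of -21.0 kcal/mol, between the isolated, relaxed molecules of the two sides.

How far do the ring bonds on either side of C3 change? The aromatic ring holds C3-C6 at 1.38 Å at the start of the path and C1-C3 at 1.39 Å at the path's reactant end. Next come C3-C6 at 1.40 Å in the transition state and C1-C3 at 1.42 Å in the transition structure. The computed structure then has C3-C6 of length 1.50 Å at the path's product end and C1-C3 at 1.50 Å at the path's product end.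

The remaining question is the new bond. The finished bond shows C3-C2 measuring 1.54 Å at the path's end. The forming bond shows C3-C2 measuring 2.21 Å at the transition state. The guess of 2.29 Å for C3-C2 came out 0.08 Å too long. The potential imitates ωB97M-V in def2-TZVPD. The energy of the separated reactants was raised by four tenths of a kcal/mol, a correction fitted to DFT on steps of this kind.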